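Let me begin with what the forecaster could see, and what not. It had the drawn structures, the bonds that change, and the method and medium of the calculation. It had no computed number at all. You can put yourself in the same seat. The reactant is `C/[CH:6]=[C:8](/C)[CH2:3][CH2:1][NH2:5]`, and the products are `C[CH2:6][C:8](C)=[CH2:3]` and `[NH:5]=[CH2:1]`.

What do the drawings tell you? H5 sits on N5 in the reactant and on C6 in the product. C6-H5 forms, N5-H5 breaks and C3-C1 breaks. C1-N5 rises to a double bond, C3-C8 rises to a double bond, and C8-C6 drops to a single bond. The reacting atoms are H5, N5, C1, C3, C8 and C6, six of them, and they close a ring.

How did the forecaster get to a barrier? The forecaster reasoned that an amine hydrogen is a poorer donor than the hydroxyl hydrogen of the analogous alcohol. It reasoned that the imine would be less stabilised than a carbonyl group. The barrier should therefore lie above that of the alcohol analogues, the forecaster argued. The forecaster thought that the methyl groups on the alkene would help it accept the hydrogen and would trim the barrier slightly. It expected, too, that the functional would give somewhat low barriers for steps of this kind.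

And the geometry? The forecaster pictured a strongly stretched carbon-carbon bond in the ring. It expected the step to cost energy, and it reasoned that the transition state should then look more like the products than like the reactant. The forecaster inferred that the hydrogen would be past the middle of its transfer, with the bond to nitrogen stretched well beyond its resting length. With both breaking bonds advanced in this manner, the forecaster judged that the transition state would be late.

The RGD1 data set gives the saddle point and the energies: electronic energies at B3LYP-D3/TZVP in the gas phase, each side as the set optimised it, each molecule on its own. Ours, on the set's geometries, are the bond orders (Wiberg, IAO basis) and the IAO charges, at B3LYP-D3(BJ)/def2-SVP. The set assigned the saddle point to this reaction with a trained classifier, and it reports no path followed from it at a DFT level.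

Take the geometry before the energies. Where is the hydrogen at the saddle point? The optimised structure has N5-H5 measuring 1.27 Å at the transition state and C6-H5 measuring 1.43 Å. On the bond from nitrogen to hydrogen: the forecast of 1.38 Å for N5-H5 came out 0.11 Å too long, which counts as a hit. Now turn to the carbon-carbon bond of the ring, which appears as C3-C1 measuring 2.29 Å. The forecast of 2.15 Å for C3-C1 came out 0.14 Å too short, which counts as a hit.

Lengths are one view of the saddle point, and bond orders are another. You find C1-N5 with a bond order of 1.49 and C3-C8 with a bond order of 1.49, alongside C8-C6 with a bond order of 1.33. For the two breaking bonds, the bond order of C3-C1 at the transition state, 0.37, is smaller than that of N5-H5, 0.51.

How high is the saddle point? The calculation gives a 48.2 kcal/mol barrier above the reactant. Set beside that number, the blind forecast of 51.0 kcal/mol for the barrier came out 2.8 kcal/mol too high. The two sides of the reaction differ by a 20.9 kcal/mol reaction energy. For the way back, you have a 27.3 kcal/mol reverse barrier above the separate products.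

One question is left: how far has each bond come at the saddle point? Bond by bond: C6-H5 stands at 41% of its change in bond order at the transition state, and N5-H5 stands at 46% of its change in bond order. The hydrogen is thus a little short of the middle of its transfer, not past it as the forecaster had expected. For the carbon-carbon bond, C3-C1 stands at 62% of its change in bond order. On average the three forming and breaking bonds stand at 50% of their change in bond order. As to the look of the saddle point, the blind forecast that the transition state would be late does not hold: this is a central transition state.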